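The bonds we have to make stand in `c1csc([C:7]#[N+:2][O-:9])c1.C[C:6]1=[CH:4]C1>>C[C@@:6]12C[C@@H:4]1[C:7](c1cccs1)=[N:2][O:9]2`: C7-C4 forms and O9-C6 forms. The step drawn here, read from left to right, is a 1,3-dipolar cycloaddition of a nitrile oxide to an alkene. Partner A is `[O-:9][N+:2]#[C:7]c1cccs1`, which bears N2, C7 and O9, and partner B is `C[C:6]1=[CH:4]C1`, which bears C4 and C6.

Let us walk round the drawing. In partner A the thiophene ring is attached to C7, C7 is triple-bonded to N2, and N2 carries O9, with a formal plus on N2 and a formal minus on O9. In partner B, C4 and C6 share the double bond of a three-membered ring; C6 bears the methyl group and C4 a hydrogen. On the product side C7-N2 is drawn as a double bond, C4-C6 drops to a single bond, and the three-membered ring stays, fused to a new five-membered ring of C7, N2, O9, C6 and C4.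

Now our questions. How long are the new contacts at the transition state, and how far have the bonds come? Which pairing of frontier orbitals lies closer? How high is the climb, what does it cost to bend each partner into shape, and where does the step end?

We begin at the saddle point, a structure with a single imaginary frequency of 415i cm-1. The optimised geometry has 2.28 Å for C7-C4 and 2.45 Å for O9-C6 at the transition state, against a C7-C4 distance of 1.49 Å at the product end of the path and an O9-C6 distance of 1.42 Å.

To say how far the bonds have come we need a scale: the charges are IAO charges and the bond orders are of Wiberg's kind, in the IAO basis, at B3LYP-D3(BJ)/def2-SVP. We read C7-C4 with a bond order of 0.23 at the transition state and O9-C6 with a bond order of 0.15. On average the two forming bonds stand at 19% of their change in bond order, and the transition state is early. The old skeleton shows C7-N2 with a bond order of 2.07 at the transition state, C4-C6 with a bond order of 1.65 and O9-N2 with a bond order of 1.43. Along the path the bonds change in one stage.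

Turning to the frontier orbitals, the gap from the HOMO of partner A to the LUMO of partner B at B3LYP-D3(BJ)/def2-SVP, 6.8 eV, is larger than the gap from the HOMO of partner B to the LUMO of partner A at B3LYP-D3(BJ)/def2-SVP, 4.8 eV.

For the energies we fix the convention: here the level is ωB97M-V/def2-TZVP//B3LYP-D3(BJ)/def2-SVP in the gas phase, energies are told in electronic energy and a barrier is measured from the separated molecules, save where something else is named. The climb comes out as a barrier of 9.7 kcal/mol at ωB97M-V/def2-TZVP//B3LYP-D3(BJ)/def2-SVP in the gas phase, in electronic energy, above the separated molecules.

What about the bending of each partner? For the two partners, the electronic distortion energy of partner B at B3LYP-D3(BJ)/def2-SVP in the gas phase, 4.3 kcal/mol, is smaller than that of partner A, 13.7 kcal/mol. The 13.7 kcal/mol of electronic energy to distort partner A, the 4.3 kcal/mol of electronic energy to distort partner B and the electronic interaction energy of -12.0 kcal/mol between them add up to the barrier of 6.0 kcal/mol in electronic energy above the separated molecules at B3LYP-D3(BJ)/def2-SVP in the gas phase.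

The step ends at a reaction energy of -76.4 kcal/mol at ωB97M-V/def2-TZVP//B3LYP-D3(BJ)/def2-SVP in the gas phase, in electronic energy, between the separate, relaxed molecules of the two sides.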